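Start with what sits on the reacting atoms in `CC[N+:6](=[CH2:1])[O-:2].CO[CH:3]=[CH2:9]>>CC[N:6]1[CH2:1][CH2:9][C@H:3](OC)[O:2]1`. On the left, N6 carries an ethyl group and O2, and C1 is a bare methylene end. In the other partner a methoxy group stands on C3, and C9 is a methylene end. As drawn, from left to right, this step is a 1,3-dipolar cycloaddition of a nitrone to an alkene.

What has to happen, then? C1-C9 forms, O2-C3 forms, and a ring of five atoms closes through N6. You can see that much with no computer at all.

What could you say about the energy from the drawing alone? The forecaster reasoned that the strong donor on C3 and the small nitrone should both help the barrier. The forecaster expected the step to be strongly exothermic because two pi bonds would become two sigma bonds.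

How high is the barrier? First, the terms of the count: energies are given in electronic energy at ωB97M-V/def2-TZVP//B3LYP-D3(BJ)/def2-SVP in the gas phase and a barrier is counted from the separated molecules, unless something else is named. The calculation gives a 13.1 kcal/mol barrier at ωB97M-V/def2-TZVP//B3LYP-D3(BJ)/def2-SVP in the gas phase, in electronic energy, above the separated molecules. The blind forecast of 14.0 kcal/mol for the barrier in electronic energy above the separated molecules at ωB97M-V/def2-TZVP//B3LYP-D3(BJ)/def2-SVP in the gas phase came out 0.9 kcal/mol too high, which counts as a hit.

But is that the only number you may call the barrier? Walk up the kinds of energy, one at a time. The first stop is a 14.4 kcal/mol barrier at ωB97M-V/def2-TZVP//B3LYP-D3(BJ)/def2-SVP in the gas phase, in electronic energy with zero-point energy, above the separated molecules.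

The enthalpy of activation is the heat you must put in at constant pressure to bring the reactants to the transition state. For this step you find a 13.8 kcal/mol barrier at ωB97M-V/def2-TZVP//B3LYP-D3(BJ)/def2-SVP in the gas phase, in enthalpy, above the separated molecules.

Now to free energy, where the calculation has a 26.7 kcal/mol barrier at ωB97M-V/def2-TZVP//B3LYP-D3(BJ)/def2-SVP in the gas phase, in free energy (harmonic, 1 atm), above the separated molecules. Swap the treatment of the low modes and you reach a 27.1 kcal/mol barrier at ωB97M-V/def2-TZVP//B3LYP-D3(BJ)/def2-SVP in the gas phase, in free energy (low modes after Grimme, 1 atm), above the separated molecules. Change the standard state and you arrive at a 24.8 kcal/mol barrier at ωB97M-V/def2-TZVP//B3LYP-D3(BJ)/def2-SVP in the gas phase, in free energy (harmonic, 1 M), above the separated molecules. Its counterpart is a 25.2 kcal/mol barrier at ωB97M-V/def2-TZVP//B3LYP-D3(BJ)/def2-SVP in the gas phase, in free energy (low modes after Grimme, 1 M), above the separated molecules.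

Up to here, every count began at the separated molecules. Where else could you begin? The minimum at the reactant end of the path is a starting point of its own, and from it you read a 16.7 kcal/mol barrier at ωB97M-V/def2-TZVP//B3LYP-D3(BJ)/def2-SVP in the gas phase, in electronic energy, above the complex of the two partners. The same zero also serves free energy, with a 19.1 kcal/mol barrier at ωB97M-V/def2-TZVP//B3LYP-D3(BJ)/def2-SVP in the gas phase, in free energy (low modes after Grimme, 1 atm), above the complex of the two partners.

Where does the step lead? The path shows a -29.0 kcal/mol reaction energy at B3LYP-D3(BJ)/def2-SVP in the gas phase, in electronic energy, between the minima at the two ends of the path. The step has a -34.6 kcal/mol reaction energy at ωB97M-V/def2-TZVP//B3LYP-D3(BJ)/def2-SVP in the gas phase, in electronic energy, between the minima at the two ends of the path. The calculation also reports a -38.8 kcal/mol reaction energy at ωB97M-V/def2-TZVP//B3LYP-D3(BJ)/def2-SVP in the gas phase, in electronic energy, between the separate, relaxed molecules of the two sides. The blind forecast of -33.0 kcal/mol for the reaction energy in electronic energy between the separate, relaxed molecules of the two sides at ωB97M-V/def2-TZVP//B3LYP-D3(BJ)/def2-SVP in the gas phase came out 5.8 kcal/mol too high.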